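Let us start with what stands on the board. The reactant is `C=C(C)CCC(C)(O)C#N`, and with the labels on it reads `C[C:4](CC[C:9](C)([C:3]#N)[OH:7])=[CH2:6]`. C9 carries four things: a methyl group, the hydroxyl group with O7 and H7, the cyano group through its carbon C3, and the chain. At the other end of the chain we have the alkene: C4 bears a methyl group and is doubly bonded to the terminal methylene C6. Two methylene groups link C4 and C9.

The product is `C[C:9](=[O:7])CC[C:4](C)([CH3:6])[C:3]#N`. Comparing the two drawings, the O7-H7 bond breaks and the C9-C3 bond breaks. The C6-H7 bond forms, and the C4-C3 bond forms. C9-O7 rises to a double bond, and C4-C6 drops to a single bond. The cyano group moves from one end of the chain to the other, the hydroxyl hydrogen goes to the methylene end, and a ketone is left where the hydroxyl group stood. The reacting atoms H7, O7, C9, C3, C4 and C6 close a ring of six atoms at the transition state.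

What would one expect from the drawings alone? The forecaster reasoned that a carbon group bridging two carbon centres inside such a ring should cost more than a simple hydrogen shift. It reasoned that the short tether would make the arrangement bicyclic and more demanding, while it would also keep the partners close to each other. From that the forecaster pictured a barrier above those of hydrogen shifts. The forecaster thought the gain of a carbonyl group should make the reaction release energy, so that the transition state would sit in the middle of the path. The forecaster expected C9-C3 to give way before C4-C3 closes, since the cyano group should leave readily once the hydroxyl hydrogen starts to go. It also expected the whole change to pass through one transition state, with no intermediate on the way.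

Now we walk the path. Two conventions before any number: what follows is electronic energy at B3LYP-D3(BJ)/def2-SVP in the gas phase wherever nothing else is named, with each barrier counted from the minimum at the reactant end of the path; and bond orders are Wiberg bond orders in the IAO basis.

We look at the hydrogen between O7 and C6, and at the cyano carbon between C9 and C4. Near the reactant end, 26% into the stretch of the path in which the bonds change, the electronic energy at B3LYP-D3(BJ)/def2-SVP in the gas phase stands at 43.8 kcal/mol above the minimum at the reactant end of the path; C6-H7 is 1.57 Å long (bond order 0.19), C4-C3 is 2.07 Å long (0.23), O7-H7 is 1.05 Å long (0.67), C9-C3 is 1.66 Å long (0.83).

How high is the top? The path's own level puts there a barrier of 57.3 kcal/mol in electronic energy above the minimum at the reactant end of the path at B3LYP-D3(BJ)/def2-SVP in the gas phase. A second energy on the same geometry gives a barrier of 64.1 kcal/mol in electronic energy above the minimum at the reactant end of the path at ωB97M-V/def2-TZVP//B3LYP-D3(BJ)/def2-SVP in the gas phase. On the height, the blind forecast of 38.0 kcal/mol for the barrier in electronic energy above the minimum at the reactant end of the path at B3LYP-D3(BJ)/def2-SVP in the gas phase came out 19.3 kcal/mol too low.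

Where on the path does that top lie? The transition state lies at 40% of the stretch of the path in which the bonds change. As to its character, the blind forecast that the transition state would be central holds: judged by how far the bond changes have come, the transition state is central.

And the two bonds at the cyano carbon? C4-C3 reaches half of its change at 48% of the stretch of the path in which the bonds change, and C9-C3 reaches half of its change at 53% of that stretch. Turning to the sequence: the blind forecast that C9-C3 would change before C4-C3 along the path stays open: the calculation does not settle it.

The forecast that the path would run in one stage holds: the path has a single stage.

What remains is to see where H7 and C3 stand close to the product end: 96% into the stretch of the path in which the bonds change, the electronic energy at B3LYP-D3(BJ)/def2-SVP in the gas phase stands at 11.9 kcal/mol above the minimum at the reactant end of the path; C6-H7 is 1.09 Å long (bond order 0.91), C4-C3 is 1.55 Å long (0.96), O7-H7 is 1.84 Å long (0.04), C9-C3 is 2.20 Å long (0.10).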